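What can be trusted before any energy is read? Only the drawing: `[CH2:2]=[S+:1][O-:3].C[C:8](C)=[CH:5]C(=O)C(F)(F)F>>C[C:8]1(C)[O:3][S:1][CH2:2][C@H:5]1C(=O)C(F)(F)F`. C8 carries two methyl groups and C5 carries one hydrogen and the trifluoroacetyl group, while C2 is a methylene end on S1, and S1 carries O3. As drawn, from left to right, this step is a 1,3-dipolar cycloaddition of a sulfine (a thiocarbonyl oxide) to an alkene.

What has to change? C2-C5 forms and O3-C8 forms. C5-C8 drops to a single bond, and C2-S1 drops to a single bond. The product as drawn holds a ring of five atoms, with O3 on the carbon that bears the two methyl groups and C2 on the carbon that bears the trifluoroacetyl group.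

Where was the saddle point found? The saddle point and the minima on both sides were optimised at B3LYP-D3(BJ)/def2-SVP, and every other level here is a single point on those geometries. The saddle point is exo, with the trifluoroacetyl carbonyl group s-cis to the reacting C5-C8 double bond, and its reacting atoms form a ring of five atoms. Two questions stay open. How high is this barrier at each level? And how far does each level stand from the geometry's own?

Unless something else is named, an energy here is an electronic energy at B3LYP-D3(BJ)/def2-SVP in the gas phase, and a barrier is counted from the separated molecules. The geometry's own level is the place to start, with a barrier in electronic energy above the separated molecules at B3LYP-D3(BJ)/def2-SVP in the gas phase that comes to 4.8 kcal/mol. The first single point to ask about brings a barrier in electronic energy above the separated molecules at B3LYP-D3(BJ)/def2-TZVP//B3LYP-D3(BJ)/def2-SVP in the gas phase that comes to 13.8 kcal/mol. The next brings a barrier in electronic energy above the separated molecules at B3LYP/6-31G(d)//B3LYP-D3(BJ)/def2-SVP in the gas phase that comes to 14.9 kcal/mol. A third single point brings a barrier in electronic energy above the separated molecules at M06-2X/6-31G(d)//B3LYP-D3(BJ)/def2-SVP in the gas phase that comes to 7.1 kcal/mol. The last one to check brings a barrier in electronic energy above the separated molecules at ωB97X-D/6-311+G(d,p)//B3LYP-D3(BJ)/def2-SVP in the gas phase that comes to 12.4 kcal/mol.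

The other end of the step needs the same scrutiny: what does each level give for the product against the reactants? The geometry's own level opens with a reaction energy in electronic energy between the separate, relaxed molecules of the two sides at B3LYP-D3(BJ)/def2-SVP in the gas phase that comes to -41.5 kcal/mol. Next in line stands a reaction energy in electronic energy between the separate, relaxed molecules of the two sides at B3LYP-D3(BJ)/def2-TZVP//B3LYP-D3(BJ)/def2-SVP in the gas phase that comes to -23.0 kcal/mol. Then comes a reaction energy in electronic energy between the separate, relaxed molecules of the two sides at B3LYP/6-31G(d)//B3LYP-D3(BJ)/def2-SVP in the gas phase that comes to -31.8 kcal/mol. The fourth entry is a reaction energy in electronic energy between the separate, relaxed molecules of the two sides at M06-2X/6-31G(d)//B3LYP-D3(BJ)/def2-SVP in the gas phase that comes to -51.0 kcal/mol. The fifth is a reaction energy in electronic energy between the separate, relaxed molecules of the two sides at ωB97X-D/6-311+G(d,p)//B3LYP-D3(BJ)/def2-SVP in the gas phase that comes to -40.5 kcal/mol.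

What separates each barrier from the one at the geometry's own level? Taking the levels in the same order, in electronic energy in the gas phase, the change from B3LYP-D3(BJ)/def2-SVP to B3LYP-D3(BJ)/def2-TZVP//B3LYP-D3(BJ)/def2-SVP raises the barrier, counted from the separated molecules, by 9.1 kcal/mol. Next, in electronic energy in the gas phase, the change from B3LYP-D3(BJ)/def2-SVP to B3LYP/6-31G(d)//B3LYP-D3(BJ)/def2-SVP raises the barrier, counted from the separated molecules, by 10.2 kcal/mol. Then, in electronic energy in the gas phase, the change from B3LYP-D3(BJ)/def2-SVP to M06-2X/6-31G(d)//B3LYP-D3(BJ)/def2-SVP raises the barrier, counted from the separated molecules, by 2.4 kcal/mol. Last, in electronic energy in the gas phase, the change from B3LYP-D3(BJ)/def2-SVP to ωB97X-D/6-311+G(d,p)//B3LYP-D3(BJ)/def2-SVP raises the barrier, counted from the separated molecules, by 7.6 kcal/mol. Outside that comparison, ωB97M-V/def2-TZVP, which benchmarks usually find more accurate, gives this step a barrier of 15.5 kcal/mol and a reaction energy of -34.0 kcal/mol on the same geometries.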